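`NO[C:8](=O)[CH2:5][C:9](=[O:1])[NH2:3]`

A: C5-C8 breaks, C9-N3 breaks, C8-N3 forms, and C5-C9 rises to a double bond. N3 moves from C9 to C8, and C5 parts from C8. In the aminooxy member the step runs `NO[C:8](=O)[CH2:5][C:9](=[O:1])[NH2:3]>>[O:1]=[C:9]=[CH2:5].NO[C:8](=O)[NH2:3]`.

B: What is the other member?

A: The hydrogen member, `[NH2:3][C:9](=[O:1])[CH2:5][CH:8]=O`, carries a hydrogen on C8 in the place of the aminooxy group of `NOC(=O)CC(N)=O`. Both give `C=C=O`; the second fragment is `NOC(N)=O` in the aminooxy member and `NC=O` in the hydrogen member.

B: Where does the change sit relative to the reacting atoms?

A: Directly on C8, an atom that gains one bond and loses another in this step. At the transition state four of the five labelled atoms form a ring, and a bond that changes only in its computed order, C9-O1, lies outside it.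

B: Then the open questions. What does the group on C8 do to the barrier? What does it do to the forming and breaking bonds at the transition state? Where does the step end?

A: For all that follows, energies are given in electronic energy at ωB97M-V/def2-TZVP//B3LYP-D3(BJ)/def2-SVP in the gas phase, unless something else is named, and a barrier is counted from the minimum at the reactant end of the path. In the calculation, going from the hydrogen member to the aminooxy member raises the barrier in electronic energy above the minimum at the reactant end of the path at ωB97M-V/def2-TZVP//B3LYP-D3(BJ)/def2-SVP in the gas phase by 10.8 kcal/mol, from 61.3 kcal/mol to 72.1 kcal/mol.

B: Now the transition states, one bond at a time. The group stands on C8. Which bond is next to ask about?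

A: The new bond at C8, between C8 and N3. The bond orders are of Wiberg's kind, in the IAO basis and the charges are IAO charges, at B3LYP-D3(BJ)/def2-SVP. For this bond, the share of its change in bond order that C8-N3 has made at the transition state of the aminooxy member, 62%, is larger than the share of its change in bond order that N3-C8 has made at the transition state of the hydrogen member, 53%.

B: And C5-C8, the bond that C8 loses?

A: The two members are about the same in the share of its change in bond order that C5-C8 has made, the charge on C5 and the charge on N3, all at the transition state. And C5-C8 and N3-C8 are about equally far along at the transition state of the hydrogen member.

B: What about C9-N3, the bond N3 gives up?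

A: The share of its change in bond order that C9-N3 has made at the transition state of the aminooxy member, 44%, is larger than that at the transition state of the hydrogen member, 38%.

B: The two carbons that N3 moves between carry which charges?

A: At C8, the charge on C8 at the transition state of the hydrogen member, 0.28 e, is more negative than that at the transition state of the aminooxy member, 0.53 e. At C9, the charge on C9 at the transition state of the hydrogen member, 0.41 e, is more negative than that at the transition state of the aminooxy member, 0.44 e.

B: Where on the path does the saddle point stand?

A: The transition state is central in both members.

B: And where does the step end?

A: The reaction energy in electronic energy between the minima at the two ends of the path at ωB97M-V/def2-TZVP//B3LYP-D3(BJ)/def2-SVP in the gas phase for the hydrogen member, 21.7 kcal/mol, is lower than that for the aminooxy member, 27.6 kcal/mol.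

B: What do the energies from the method used for the geometries give?

A: The aminooxy member has a barrier of 71.3 kcal/mol in electronic energy above the minimum at the reactant end of the path at B3LYP-D3(BJ)/def2-SVP in the gas phase for the aminooxy member. The hydrogen member has a barrier of 59.9 kcal/mol in electronic energy above the minimum at the reactant end of the path at B3LYP-D3(BJ)/def2-SVP in the gas phase for the hydrogen member.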